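`O=[c:5]1[o:6][c:7](-c2ccccc2F)[n:4][s:2]1>>O=[C:5]=[O:6].Fc1ccccc1[C:7]#[N+:4][S-:2]`

`O=[c:5]1[o:6][c:7](-c2ccc(Cl)cc2)[n:4][s:2]1>>O=[C:5]=[O:6].Clc1ccc([C:7]#[N+:4][S-:2])cc1`

The two reactions drawn here belong to one class: read from left to right, each is a loss of carbon dioxide from a 1,3,4-oxathiazol-2-one to a nitrile sulfide.

What stays the same in both reactions is the ring and what happens to it. Each starting molecule has a five-membered ring with one aryl group on it. Going round that ring, the atoms are S2, C5, O6, C7 and N4, and C5 also carries a carbonyl oxygen outside the ring. In the 2-fluorophenyl member and the 4-chlorophenyl member alike, two ring bonds break: C7-O6 and S2-C5. No bond forms between atoms that start apart. C5 leaves with O6 and the carbonyl oxygen as carbon dioxide, and C5-O6 rises to a double bond. S2, N4 and C7 stay linked in a chain and make the nitrile sulfide, with C7-N4 drawn as a triple bond, a formal positive charge on N4 and a formal negative charge on S2. The one change from member to member is the halogen on the aryl group. That aryl group sits directly on C7, an atom that gives up its bond to O6, and the halogen sits on the aryl ring, off the reacting atoms. In the 2-fluorophenyl member, the fluorine stands on the ring carbon next to the one bonded to C7. In the 4-chlorophenyl member, the chlorine stands on the ring carbon straight across from that one.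

Each structure is the one optimised in the gas phase, with the solvent model added by a single-point calculation; for either member a barrier is the height above the reactant at its lowest located minimum; every barrier below is an electronic energy at B3LYP-D3(BJ)/def2-SVP; which barrier is the lower is said only for gaps over 1.0 kcal/mol.

The barriers in the gas phase are 32.2 kcal/mol for the 2-fluorophenyl member and 34.2 kcal/mol for the 4-chlorophenyl member, a gap of 2.0 kcal/mol with the 2-fluorophenyl member as the lower.

In a conductor-like polarizable continuum model of toluene the barrier is 32.1 kcal/mol for the 2-fluorophenyl member and 33.7 kcal/mol for the 4-chlorophenyl member: the two lie 1.6 kcal/mol apart, and the 2-fluorophenyl member has the lower barrier.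

Between the gas phase and the conductor-like model of toluene the two barriers move by -0.1 kcal/mol (the 2-fluorophenyl member) and -0.5 kcal/mol (the 4-chlorophenyl member); the gap between the two, counted as the 4-chlorophenyl member's barrier less the 2-fluorophenyl member's, changes from +2.0 kcal/mol to +1.6 kcal/mol, by 0.4 kcal/mol.

Over 189 counted pairs, made of 157 reactions of this class, a single barrier moves by a median of 0.5 kcal/mol, the gap of a pair by a median of 0.3 kcal/mol, signs left aside; eight of ten gaps stay within 0.6 kcal/mol; the order that is called in the gas phase, in 73 pairs, stands in the conductor-like model of toluene in 63, is turned round in none and is too close to call in 10; this pair is one of those counted.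

Turning to a further pair of the class, the gap in the gas phase stands for the gap in the conductor-like model of toluene, give or take 0.6 kcal/mol in eight cases of ten; the barriers themselves move somewhat further: 0.5 kcal/mol in the median against 0.3 kcal/mol, less than twice as far; these numbers are on the change of medium alone, not on how true the continuum model is.

Here the gap moves by 0.4 kcal/mol, which is within the allowance of 0.6 kcal/mol; and the order stands: the lower barrier is the 2-fluorophenyl member's in the gas phase and in the conductor-like model of toluene.

How often such an estimate holds was counted on some computed cases of the class; for further cases it may hold less often.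

Outside that comparison, on the same geometries, the more reliable ωB97M-V/def2-TZVP gives gas-phase barriers of 39.8 kcal/mol for the 2-fluorophenyl member and 42.0 kcal/mol for the 4-chlorophenyl member.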